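Exam question: trace the reaction `O=[C:9]=[C:7](F)F.C[C:3]#[C:2]c1ccoc1>>C[C:3]1=[C:2](c2ccoc2)[C:9](=O)[C:7]1(F)F` along its path, from the two partners to the ring, and name the bonds that change.

Answer: at the reactant end stand two molecules, each with its bonds as drawn. In the ketene `O=[C:9]=[C:7](F)F`, C9 carries the oxygen by a double bond and is doubly bonded to C7, and C7 carries the two fluorine atoms. In the alkyne `C[C:3]#[C:2]c1ccoc1`, C2 and C3 share the triple bond; C3 carries a methyl group and C2 carries a furan ring. As drawn, from left to right, this step is a [2+2] cycloaddition of a ketene with an alkyne to a cyclobutenone. The product `C[C:3]1=[C:2](c2ccoc2)[C:9](=O)[C:7]1(F)F` holds a four-membered carbon ring. Its ring atoms are C2, C3, C7 and C9, so C3 must bond to C7 and C2 must bond to C9: C7-C3 forms, and C9-C2 forms. C7-C9 drops to a single bond. C2-C3, triple in the alkyne, stands as a double bond in the ring. The oxygen stays on C9, the fluorine atoms on C7, the methyl group on C3 and the furan ring on C2. Each new bond links one carbon of the ketene to one carbon of the alkyne.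

Two bonds form in this step, and the account below traces both. The path runs in one stage. For the numbers along it, unless the sentence names something else, read every energy as electronic energy at B3LYP-D3(BJ)/def2-SVP in the gas phase and every barrier as measured from the complex of the two partners. Likewise, the bond orders are of Wiberg's kind, in the IAO basis.

The atoms to watch are the pairs C7 and C3, and C9 and C2. 1% into the stretch of the path in which the bonds change, the electronic energy at B3LYP-D3(BJ)/def2-SVP in the gas phase stands at 3.7 kcal/mol above the complex of the two partners; C7-C3 is 2.93 Å long (bond order 0.01), C9-C2 is 2.41 Å long (0.11).

Where does the transition state lie? The transition state lies at 18% of the stretch of the path in which the bonds change. How high does the path stand there? The calculation finds a barrier of 7.2 kcal/mol at B3LYP-D3(BJ)/def2-SVP in the gas phase, in electronic energy, above the complex of the two partners. Beside it stands a barrier of 9.2 kcal/mol at ωB97M-V/def2-TZVP//B3LYP-D3(BJ)/def2-SVP in the gas phase, in electronic energy, above the complex of the two partners.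

How far have the forming bonds come at that point? The two forming bonds have made 22% of their change in bond order at the transition state, on average: by that measure (under 40% early, over 60% late) it is early; where it lies on the way, in per cent of the stretch, is another measure.

Do C7-C3 and C9-C2 change together or one after the other? Along the path C7-C3 lags behind C9-C2. At which points of the stretch does each bond reach the middle of its change? C9-C2 is half changed at 22% of the stretch of the path in which the bonds change, and C7-C3 is half changed at 67% of that stretch.

Now C7 and C3, and C9 and C2, come up once more. 98% into the stretch of the path in which the bonds change, the electronic energy at B3LYP-D3(BJ)/def2-SVP in the gas phase stands at 31.6 kcal/mol below the complex of the two partners; C7-C3 is 1.65 Å long (bond order 0.89), C9-C2 is 1.48 Å long (0.98).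

At 98% of that stretch the path is not yet at its end: the energy there lies 38.7 kcal/mol above the minimum at the product end of the path. The step as a whole has a reaction energy of -70.3 kcal/mol at B3LYP-D3(BJ)/def2-SVP in the gas phase, in electronic energy, between the minima at the two ends of the path.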